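Take the reaction as drawn, `C[N+:7](=[CH2:6])[N-:2]C(=O)C(F)(F)F.CCOC(=O)[C:4]#[CH:3]>>CCOC(=O)[C:4]1=[CH:3][N:2](C(=O)C(F)(F)F)[N:7](C)[CH2:6]1`, and ask what has to be made and broken: is it C6-C4 and N2-C3? As drawn, from left to right, this step is a 1,3-dipolar cycloaddition of an azomethine imine to an alkyne. Yes, both of those bonds form, and no bond of the drawing breaks. What is the left-hand molecule? Its reacting atoms make a chain: C6 is a methylene carbon doubly bonded to N7, and N7 is singly bonded to N2. N7 carries a methyl group and the formal positive charge; N2 carries the formal negative charge and a trifluoroacetyl group, attached through its carbonyl carbon. And the partner? It is an alkyne with the triple bond C4-C3: C3 is the terminal carbon and bears a hydrogen, while C4 bears an ethyl ester group, attached through the carbonyl carbon of the ester. Which end meets which? C6 binds C4, the carbon with the ester, and N2 binds C3, the carbon with the hydrogen. C6-N7 drops to a single bond, and C4-C3 drops to a double bond. What do you get? A ring of five atoms, C4, C3, N2, N7 and C6, with no formal charge on either nitrogen. The level is B3LYP-D3(BJ)/def2-SVP throughout, and the kind of energy is electronic; barriers are heights above the separated molecules; no structure was relaxed in a solvent model: each such model acts on the gas-phase geometries as they are. This step has a barrier of 6.2 kcal/mol in a conductor-like polarizable continuum model of acetonitrile and one of 5.3 kcal/mol in the SMD (solvation model based on density) continuum model of acetonitrile, and the shift is -0.9 kcal/mol. With 207 steps of this class counted, this change of model moves the barrier by -0.7 kcal/mol in the median; -1.3 kcal/mol to -0.3 kcal/mol covers eight of ten steps; this step, itself counted, lies within that span. Turning to a further step of this class, take 0.7 kcal/mol off the value in the conductor-like model of acetonitrile, and the result estimates that step's barrier in the SMD model of acetonitrile, plus or minus 0.6 kcal/mol, the span's greatest distance from the median; the margin speaks of the shift alone and leaves open whether either model is right; the margin of this class is larger than half of its median shift (0.6 kcal/mol against 0.7 kcal/mol): in eight of ten counted steps the barrier shifts the same way, by -1.3 kcal/mol at one end and -0.3 kcal/mol at the other. This step's barrier by the rule is 6.2 kcal/mol less 0.7 kcal/mol, which is 5.5 kcal/mol; the barrier computed in the SMD model of acetonitrile is 5.3 kcal/mol, so that 0.2 kcal/mol lies between the two, inside the margin; with nothing taken off the gap would be 0.9 kcal/mol.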